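`C[C:1](=[CH:8]N)[CH3:3].C=[C:2]=[O:7]`

Two bonds have to be made in this step, C8-C2 and O7-H3, and one, C3-H3, has to be broken. The partners are `C[C:1](=[CH:8]N)[CH3:3]` and `C=[C:2]=[O:7]`; the product is `C=[C:2]([OH:7])[CH:8](N)[C:1](C)=[CH2:3]`. In the drawn structures C8 is the carbon that bears the amino group and is doubly bonded to C1, while C3 is a methyl carbon on C1 and carries H3. C2 is the central carbon of the second molecule, doubly bonded to O7. Along with the three bonds already named, C8-C1 drops to a single bond, C1-C3 rises to a double bond, and C2-O7 drops to a single bond. At the saddle point the reacting atoms C8, C1, C3, H3, O7 and C2 form a ring of six atoms.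

The saddle point and the minima on both sides of it were optimised at B3LYP-D3(BJ)/def2-SVP in the gas phase; the other levels considered are single points on those structures. Two questions are open. What does the change of level do to the barrier of this one step? And how high is the barrier at each level?

A convention is needed before any energy is quoted: barriers are counted from the separated molecules; unless something else is named they are given in electronic energy, in the gas phase, at B3LYP-D3(BJ)/def2-SVP. The shifts are taken up at the outset, beginning with the level that keeps the basis set of the geometry. In electronic energy in the gas phase, the change from B3LYP-D3(BJ)/def2-SVP to B3LYP/def2-SVP//B3LYP-D3(BJ)/def2-SVP raises the barrier, counted from the separated molecules, by 6.6 kcal/mol. For the remaining level, in electronic energy in the gas phase, the change from B3LYP-D3(BJ)/def2-SVP to M06-2X/def2-TZVP//B3LYP-D3(BJ)/def2-SVP raises the barrier, counted from the separated molecules, by 5.8 kcal/mol. These statements concern this saddle point and these levels alone, and they carry no verdict on which value is to be trusted. As for the barriers themselves, keeping the structures of the saddle point and of the minima on both sides as B3LYP-D3(BJ)/def2-SVP gave them, the barrier in electronic energy above the separated molecules in the gas phase is 22.5 kcal/mol at B3LYP-D3(BJ)/def2-SVP, 29.0 kcal/mol at B3LYP/def2-SVP and 28.3 kcal/mol at M06-2X/def2-TZVP.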